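The reactant `Cc1cc(=O)n(C)[nH]1` is a five-membered ring. Read with labels, `C[c:6]1[nH][n:8](C)[c:5](=[O:3])[cH:7]1`, it shows N8 bearing a methyl group and bonded to the carbonyl carbon C5, which carries O3. C5 is joined to C7, a ring carbon with one hydrogen, and C7 is joined to C6, which carries a methyl group and sits next to the ring nitrogen that bears a hydrogen. That nitrogen is in turn bonded to N8.

What has to happen to reach `C[C:6]1([CH:7]=[C:5]=[O:3])N[N:8]1C`? N8-C5 breaks, and the five-membered ring opens. N8-C6 forms. N8 and C6 are both bonded to the other nitrogen. The product holds a three-membered ring of these three atoms. C6-C7 drops to a single bond, and C5-C7 rises to a double bond. C7, C5 and O3 are then a chain hanging from C6.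

Which atoms take part at the saddle point? N8, C5, C7 and C6 form a ring of four atoms there.

How high does the molecule have to climb for this, and how does the answer depend on the level that is asked? The structures of the saddle point and of both minima were optimised at B3LYP-D3(BJ)/def2-SVP, and the other levels are single points on those structures. For what comes next, energies are given in electronic energy at B3LYP-D3(BJ)/def2-SVP in the gas phase, unless something else is named, and a barrier is counted from the minimum at the reactant end of the path.

What does each level give for the barrier? In the calculation, keeping the structures of the saddle point and of the minima on both sides as B3LYP-D3(BJ)/def2-SVP gave them, the barrier in electronic energy above the minimum at the reactant end of the path in the gas phase is 91.7 kcal/mol at B3LYP-D3(BJ)/def2-SVP, 91.8 kcal/mol at B3LYP/def2-SVP, 89.0 kcal/mol at M06-2X/def2-TZVP and 87.8 kcal/mol at ωB97M-V/def2-TZVP.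

And the energy of the product against the reactant? At the geometry's own level the calculation gives a reaction energy in electronic energy between the minima at the two ends of the path at B3LYP-D3(BJ)/def2-SVP in the gas phase that comes to 60.9 kcal/mol. Next comes a reaction energy in electronic energy between the minima at the two ends of the path at B3LYP/def2-SVP//B3LYP-D3(BJ)/def2-SVP in the gas phase that comes to 60.9 kcal/mol. Then the calculation gives a reaction energy in electronic energy between the minima at the two ends of the path at M06-2X/def2-TZVP//B3LYP-D3(BJ)/def2-SVP in the gas phase that comes to 53.3 kcal/mol. The remaining level gives a reaction energy in electronic energy between the minima at the two ends of the path at ωB97M-V/def2-TZVP//B3LYP-D3(BJ)/def2-SVP in the gas phase that comes to 54.5 kcal/mol.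

How does the barrier move against the geometry's own level, taken in the same order? In electronic energy in the gas phase, the change from B3LYP-D3(BJ)/def2-SVP to B3LYP/def2-SVP//B3LYP-D3(BJ)/def2-SVP moves the barrier, counted from the minimum at the reactant end of the path, by 0.1 kcal/mol, which counts as about the same. In electronic energy in the gas phase, the change from B3LYP-D3(BJ)/def2-SVP to M06-2X/def2-TZVP//B3LYP-D3(BJ)/def2-SVP lowers the barrier, counted from the minimum at the reactant end of the path, by 2.7 kcal/mol. In electronic energy in the gas phase, the change from B3LYP-D3(BJ)/def2-SVP to ωB97M-V/def2-TZVP//B3LYP-D3(BJ)/def2-SVP lowers the barrier, counted from the minimum at the reactant end of the path, by 3.9 kcal/mol.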